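How far does the barrier of this step depend on the calculation behind it, and what do I allow for on the next one like it?

Let us start with the drawing itself: `[CH:4]#[N+:8][NH-:6].COC(=O)[C:9](OC(C)=O)=[CH2:3]>>COC(=O)[C@@:9]1(OC(C)=O)[NH:6][N:8]=[CH:4][CH2:3]1`. The step drawn here, read from left to right, is a 1,3-dipolar cycloaddition of a nitrile imine to an alkene.

Take the nitrile imine along its chain. C4 is the carbon end: it carries one hydrogen and is joined to N8 by a triple bond. N8 is the central atom and bears the formal positive charge. N6 is the other end, with one hydrogen and the formal negative charge. C4 and N6 carry no substituent beyond those hydrogens.

The two carbons of the alkene are drawn differently. C3 is a bare methylene end with two hydrogens. C9 carries no hydrogen: it bears an acetoxy group through that group's oxygen and a methyl ester group through its carbonyl carbon. Both substituents sit on C9, and C3 has none.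

Two bonds form between the molecules. C4-C3 is the new bond from the carbon end of the nitrile imine to the methylene end of the alkene. N6-C9 is the new bond from the nitrogen end to the substituted carbon. C4-N8 drops to a double bond, and C3-C9 drops to a single bond. Every atom of both molecules stays in the product.

New in the product is a neutral five-membered ring of C9, N6, N8, C4 and C3. C9 now bears the acetoxy group, the methyl ester group, N6 and C3, and is drawn as a stereocentre.

Electronic energies in the gas phase, barriers from the complex of the two partners; both levels on geometries from B3LYP-D3(BJ)/def2-SVP. Counted from the separated molecules this step's barrier at B3LYP-D3(BJ)/def2-SVP is negative, -1.8 kcal/mol: the two first bind to a complex 10.7 kcal/mol below them, and the saddle point still lies below where they started; so the barriers here count from that complex. One caution: in a basis of this size each partner borrows the other's basis functions once the two are close, which lowers the complex and the transition state by a few kcal/mol against the separated molecules (basis-set superposition). This step's barrier is 8.9 kcal/mol at B3LYP-D3(BJ)/def2-SVP and 12.3 kcal/mol at ωB97M-V/def2-TZVP: it moves by +3.4 kcal/mol. Its class, 285 steps computed alike, has a median of +1.8 kcal/mol for that change, with eight of ten from +0.5 kcal/mol to +3.1 kcal/mol: this step lies over the upper end of that span. For a next step of this class computed alike: add the class's median to the barrier at B3LYP-D3(BJ)/def2-SVP and allow for 1.3 kcal/mol: in eight of ten or more of these steps the sum lay that near the barrier at ωB97M-V/def2-TZVP. This step's own sum, 10.7 kcal/mol, misses its barrier at ωB97M-V/def2-TZVP by 1.6 kcal/mol: more than the allowance; taken as it is, the barrier at B3LYP-D3(BJ)/def2-SVP misses that at ωB97M-V/def2-TZVP by 3.4 kcal/mol; this step is itself among the 285 steps counted.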